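`CCO[CH2:5][C:7](=O)[CH:4]=[N+:9]=[N-:8]>>CCO[CH2:5][CH:4]=[C:7]=O.[N:9]#[N:8]`

`O=[C:7]([CH:4]=[N+:9]=[N-:8])[CH2:5]C1OCCO1>>[N:8]#[N:9].O=[C:7]=[CH:4][CH2:5]C1OCCO1`

Read from left to right, both reactions drawn here are of one class: each is a Wolff rearrangement.

The ethoxy member and the 1,3-dioxolan-2-yl member share one working end: a diazo ketone. The ketone carbon C7 carries its oxygen, the diazo carbon C4 is bonded to C7 on one side and to N9 on the other, and N8 ends the chain. On its other side C7 holds a methylene carbon, C5. The bond changes are the same in both. C4-N9 breaks, and N9 and N8 leave as nitrogen gas. C5-C7 breaks and C5-C4 forms, which carries the methylene carbon across from C7 onto its neighbour C4. C7-C4 rises to a double bond, and N9-N8 to a triple bond. The one thing that differs is the group on C5. In the ethoxy member, C5 carries an ethyl group through an oxygen atom. In the 1,3-dioxolan-2-yl member, C5 carries a five-membered ring of three carbons and two oxygens, joined through the ring carbon that lies between the two oxygens. Each group sits directly on C5, an atom that loses one bond and gains another. Each member gives nitrogen gas and a ketene, with C7 bearing the oxygen, C4 next to it, and C5 with its group attached to C4.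

Two barriers that lie 1.0 kcal/mol or less apart count as too close to call; the two barriers have the same kind of zero: the reactant at its lowest located minimum; all barriers here are electronic energies in the gas phase; both levels use one set of geometries, optimised at B3LYP-D3(BJ)/def2-SVP. At M06-2X/def2-TZVP, the ethoxy member has a barrier of 41.8 kcal/mol and the 1,3-dioxolan-2-yl member one of 36.8 kcal/mol: the 1,3-dioxolan-2-yl member has the lower barrier, by 5.0 kcal/mol. At ωB97M-V/def2-TZVP one finds a barrier of 38.3 kcal/mol for the ethoxy member and of 32.4 kcal/mol for the 1,3-dioxolan-2-yl member, a gap of 5.9 kcal/mol with the 1,3-dioxolan-2-yl member as the lower. Set against M06-2X/def2-TZVP, ωB97M-V/def2-TZVP moves the ethoxy member's barrier by -3.5 kcal/mol and the 1,3-dioxolan-2-yl member's by -4.4 kcal/mol; taken as the 1,3-dioxolan-2-yl member's barrier less the ethoxy member's, the gap is -5.0 kcal/mol at M06-2X/def2-TZVP and -5.9 kcal/mol at ωB97M-V/def2-TZVP, a move of 0.9 kcal/mol. Among 135 counted pairs that 108 reactions of the class form, the median size of a barrier's move is 4.1 kcal/mol, that of a gap's move 0.3 kcal/mol; 0.5 kcal/mol or less is the move of eight gaps in ten; 82 of the pairs have a gap that is called at M06-2X/def2-TZVP: at ωB97M-V/def2-TZVP the order is kept in 81 of these, turned round in none and too close to call in 1; the count takes in this pair too. When a further pair of the class is taken up, what the gap is at M06-2X/def2-TZVP serves as the estimate at ωB97M-V/def2-TZVP, and eight of ten stay within 0.5 kcal/mol of that; the barriers themselves move at least twice as far: 4.1 kcal/mol in the median against 0.3 kcal/mol; these numbers leave aside how near either level comes to the truth. The gap of this pair moves by 0.9 kcal/mol, which lies beyond the 0.5 kcal/mol that covers eight cases of ten; the pair's order holds: the 1,3-dioxolan-2-yl member has the lower barrier at M06-2X/def2-TZVP and at ωB97M-V/def2-TZVP.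

How often such an estimate holds was counted on some computed cases of the class; for further cases it may hold less often.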